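Notes to self on this ring-plus-alkene step. Drawing first: the six-membered ring `[cH:4]1[cH:3][n:7][n:10][cH:1][n:9]1` holds three nitrogens, N7, N10 and N9, and three carbons, C1, C3 and C4, each carbon bearing one hydrogen. C3 sits between C4 and N7. C1 sits between N10 and N9. The alkene `[CH2:11]=[C:2](C)C(C)C` has a bare methylene end, C11, and its other end, C2, carries a methyl group and an isopropyl group. Two bonds form, C3-C2 and C1-C11, and the product `CC(C)[C@@:2]1(C)[CH2:11][C@@H:1]2[N:9]=[CH:4][C@H:3]1[N:7]=[N:10]2` is bicyclic. N7-N10 rises to a double bond. C4-N9 rises to a double bond too, and the alkene's C2-C11 drops to a single bond.

What would one expect from this? The forecaster pictured a cycloaddition with the ring as diene and the alkene as dienophile. It reasoned that the ring was weakly delocalised, so that giving this up should cost little. The forecaster thought the ring's vacant orbital would pair well with the filled alkene orbital. It argued that the two alkyl groups on C2 should improve that pairing, but that they would also make the C3-C2 contact harder. It expected no help from an activating group on either partner. For the product, the forecaster reasoned that trading two pi bonds for two sigma bonds should pay. It expected the lost delocalisation and the new bicyclic frame to eat into that gain.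

From here on, unless something else is named, an energy here is an electronic energy at ωB97M-V/def2-TZVP on geometries from B3LYP-D3(BJ)/def2-SVP in the gas phase, and a barrier is counted from the separated molecules. The calculation gives a barrier in electronic energy above the separated molecules at ωB97M-V/def2-TZVP//B3LYP-D3(BJ)/def2-SVP in the gas phase that comes to 22.1 kcal/mol. The blind forecast of 27.0 kcal/mol for the barrier in electronic energy above the separated molecules at ωB97M-V/def2-TZVP//B3LYP-D3(BJ)/def2-SVP in the gas phase lies 4.9 kcal/mol over the calculated value. The far end of the step comes out as a reaction energy in electronic energy between the separate, relaxed molecules of the two sides at ωB97M-V/def2-TZVP//B3LYP-D3(BJ)/def2-SVP in the gas phase that comes to -17.5 kcal/mol. As for the product side, the blind forecast of -15.0 kcal/mol for the reaction energy in electronic energy between the separate, relaxed molecules of the two sides at ωB97M-V/def2-TZVP//B3LYP-D3(BJ)/def2-SVP in the gas phase lies 2.5 kcal/mol over the calculated value.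

Now the same saddle point in other kinds of energy. Zero-point energy is the vibrational energy that a molecule keeps even at absolute zero. With that term included, the step shows a barrier in electronic energy with zero-point energy above the separated molecules at ωB97M-V/def2-TZVP//B3LYP-D3(BJ)/def2-SVP in the gas phase that comes to 24.0 kcal/mol. Going from electronic energy to electronic energy with zero-point energy at B3LYP-D3(BJ)/def2-SVP in the gas phase raises the barrier, counted from the separated molecules, by 1.9 kcal/mol. Next in line is a barrier in enthalpy above the separated molecules at ωB97M-V/def2-TZVP//B3LYP-D3(BJ)/def2-SVP in the gas phase that comes to 23.0 kcal/mol. Going from electronic energy to enthalpy at B3LYP-D3(BJ)/def2-SVP in the gas phase moves the barrier, counted from the separated molecules, by 0.9 kcal/mol, which counts as about the same. Free energy opens with a barrier in free energy (harmonic, 1 atm) above the separated molecules at ωB97M-V/def2-TZVP//B3LYP-D3(BJ)/def2-SVP in the gas phase that comes to 38.2 kcal/mol. Going from electronic energy to free energy (harmonic, 1 atm) at B3LYP-D3(BJ)/def2-SVP in the gas phase raises the barrier, counted from the separated molecules, by 16.1 kcal/mol. The low-mode treatment gives a barrier in free energy (low modes after Grimme, 1 atm) above the separated molecules at ωB97M-V/def2-TZVP//B3LYP-D3(BJ)/def2-SVP in the gas phase that comes to 38.2 kcal/mol. With the other standard state, the step has a barrier in free energy (harmonic, 1 M) above the separated molecules at ωB97M-V/def2-TZVP//B3LYP-D3(BJ)/def2-SVP in the gas phase that comes to 36.3 kcal/mol. Its low-mode partner is a barrier in free energy (low modes after Grimme, 1 M) above the separated molecules at ωB97M-V/def2-TZVP//B3LYP-D3(BJ)/def2-SVP in the gas phase that comes to 36.3 kcal/mol.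

Last, keep the geometries and swap the method. With the saddle point and the minima on both sides kept as optimised at B3LYP-D3(BJ)/def2-SVP, the barrier in electronic energy above the separated molecules in the gas phase comes to 17.9 kcal/mol at B3LYP-D3(BJ)/def2-SVP, 28.8 kcal/mol at B3LYP/6-31G(d), 21.8 kcal/mol at M06-2X/def2-TZVP, 20.4 kcal/mol at ωB97X-D/def2-SVP and 22.1 kcal/mol at ωB97M-V/def2-TZVP. Each one against the geometry's own method, starting with the range-separated functional: in electronic energy in the gas phase, the change from B3LYP-D3(BJ)/def2-SVP to ωB97X-D/def2-SVP//B3LYP-D3(BJ)/def2-SVP raises the barrier, counted from the separated molecules, by 2.5 kcal/mol. Then, in electronic energy in the gas phase, the change from B3LYP-D3(BJ)/def2-SVP to M06-2X/def2-TZVP//B3LYP-D3(BJ)/def2-SVP raises the barrier, counted from the separated molecules, by 3.9 kcal/mol. And for the small-basis case, in electronic energy in the gas phase, the change from B3LYP-D3(BJ)/def2-SVP to B3LYP/6-31G(d)//B3LYP-D3(BJ)/def2-SVP raises the barrier, counted from the separated molecules, by 10.9 kcal/mol (this shift includes the effect of dropping the dispersion correction).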